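Which bonds have to be made and broken in `CC[C:1](CC)([CH2:5]C(F)F)[S@@:8](C)=[O:2]>>CC[C:1](CC)=[CH:5]C(F)F.C[S:8][OH:2]`, and how high is the barrier of this step? The step drawn here, read from left to right, is a sulfoxide syn elimination. The bond to be made is H5-O2, and the bonds to be broken are H5-C5 and C1-S8. The reactant is `CC[C:1](CC)([CH2:5]C(F)F)[S@@:8](C)=[O:2]`. Its sulfur atom S8 is a stereocentre as drawn, and it carries a methyl group, the doubly bonded oxygen O2 and the carbon C1. Beyond S8, C1 bears two ethyl groups and C5, and it carries no hydrogen. C5 is a methylene carbon that bears H5, a second hydrogen and a difluoromethyl group. O2 takes H5 from C5, and S8 parts from C1. C5-C1 rises to a double bond, and S8-O2 drops to a single bond. That gives the alkene `CC[C:1](=[CH:5]C(F)F)CC`, in which C5 now bears one hydrogen and the difluoromethyl group. The second product, `C[S:8][OH:2]`, is a sulfenic acid: S8 now bears the methyl group and O2, and O2 bears the former H5. One level throughout, B3LYP-D3(BJ)/def2-SVP, geometries and harmonic frequencies included; 298.15 K, an ideal gas at 1 atm; in this class one molecule passes through the saddle point; each barrier is taken from the reactant at its lowest located minimum. Three terms lead from the electronic barrier to the free energy of activation: zero-point energy, thermal enthalpy, and minus the temperature times the entropy, each as a change. -4.9 kcal/mol: that is the correction of this step, whose barrier is 20.3 kcal/mol in electronic energy and 15.4 kcal/mol in free energy. The entropy term alone comes to -0.8 kcal/mol: a single molecule keeps its translation and nearly all its rotation on the way to the saddle point. The class is counted over 127 steps: their median correction is -4.1 kcal/mol, and four in five of them fall between -5.0 kcal/mol and -3.4 kcal/mol; the step told here lies inside that range. The class's lesson for a further step: electronic barrier less 4.1 kcal/mol for the barrier in free energy; a margin of 0.9 kcal/mol covered at least four in five counted steps. On this step the rule predicts 16.2 kcal/mol, the calculation finds 15.4 kcal/mol, 0.8 kcal/mol away, inside the margin. On the same geometries the more reliable ωB97M-V/def2-TZVP gives this step an electronic barrier of 30.6 kcal/mol.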